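Two bonds to track in `C[S:2]Cc1c(F)c(F)c(F)c(F)c1F.N#C[CH2:7][Br:9]>>C[S@+:2](Cc1c(F)c(F)c(F)c(F)c1F)[CH2:7]C#N.[Br-:9]`: S2-C7 forms, C7-Br9 breaks. As drawn, from left to right, this step is a bimolecular alkylation of a sulfide by an alkyl halide to a sulfonium salt. S2 carries a methyl group and a methylene that links it to the pentafluorophenyl ring. C7 carries the cyano group and Br9. On the right, S2 holds three carbon groups and a formal positive charge, and Br9 stands alone as bromide, so two neutral molecules become a cation and an anion.

One saddle point lies between the two sides, and its height can be quoted in several ways. How high is it in bare electronic energy? Where does it stand in each of the other kinds of energy? And what does each level of theory give on the same geometries?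

Unless something else is named, an energy here is an electronic energy at ωB97M-V/def2-TZVP on geometries from B3LYP-D3(BJ)/ma-def2-SVP (with p functions on hydrogen) in a conductor-like polarizable continuum model of acetonitrile, and a barrier is counted from the separated molecules; the geometries were optimised in that medium too. The calculation puts the step at a barrier in electronic energy above the separated molecules at ωB97M-V/def2-TZVP//B3LYP-D3(BJ)/ma-def2-SVP (with p functions on hydrogen) in a conductor-like polarizable continuum model of acetonitrile that comes to 20.4 kcal/mol. That is the bare number, and the other kinds of energy now go on one at a time. Next comes a barrier in electronic energy with zero-point energy above the separated molecules at ωB97M-V/def2-TZVP//B3LYP-D3(BJ)/ma-def2-SVP (with p functions on hydrogen) in a conductor-like polarizable continuum model of acetonitrile that comes to 20.6 kcal/mol. Then there is a barrier in enthalpy above the separated molecules at ωB97M-V/def2-TZVP//B3LYP-D3(BJ)/ma-def2-SVP (with p functions on hydrogen) in a conductor-like polarizable continuum model of acetonitrile that comes to 20.8 kcal/mol. The step to free energy brings a barrier in free energy (harmonic, 1 atm) above the separated molecules at ωB97M-V/def2-TZVP//B3LYP-D3(BJ)/ma-def2-SVP (with p functions on hydrogen) in a conductor-like polarizable continuum model of acetonitrile that comes to 32.4 kcal/mol.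

The treatment of low modes after Grimme places each vibration's entropy between that of a harmonic oscillator and that of a free rotor, closer to the rotor the softer the vibration, and leaves zero-point energy and enthalpy harmonic. With it, the computed step has a barrier in free energy (low modes after Grimme, 1 atm) above the separated molecules at ωB97M-V/def2-TZVP//B3LYP-D3(BJ)/ma-def2-SVP (with p functions on hydrogen) in a conductor-like polarizable continuum model of acetonitrile that comes to 33.8 kcal/mol.

The standard state is the last thing to vary. Under the other standard state, the harmonic treatment gives a barrier in free energy (harmonic, 1 M) above the separated molecules at ωB97M-V/def2-TZVP//B3LYP-D3(BJ)/ma-def2-SVP (with p functions on hydrogen) in a conductor-like polarizable continuum model of acetonitrile that comes to 30.5 kcal/mol. The low-mode treatment gives a barrier in free energy (low modes after Grimme, 1 M) above the separated molecules at ωB97M-V/def2-TZVP//B3LYP-D3(BJ)/ma-def2-SVP (with p functions on hydrogen) in a conductor-like polarizable continuum model of acetonitrile that comes to 31.9 kcal/mol.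

Now the geometries stay fixed and the level of theory varies. What does each level give? The barrier in electronic energy above the separated molecules in a conductor-like polarizable continuum model of acetonitrile, always with the saddle point and the minima on both sides as optimised at B3LYP-D3(BJ)/ma-def2-SVP (with p functions on hydrogen), comes to 11.0 kcal/mol at B3LYP-D3(BJ)/ma-def2-SVP (with p functions on hydrogen), 11.3 kcal/mol at B3LYP-D3(BJ)/def2-TZVP, 19.7 kcal/mol at M06-2X/def2-TZVP, 14.8 kcal/mol at PBE0-D3(BJ)/def2-TZVP and 20.4 kcal/mol at ωB97M-V/def2-TZVP.

Where does the step lead? The path has a -0.9 kcal/mol reaction energy in electronic energy between the minima at the two ends of the path at B3LYP-D3(BJ)/ma-def2-SVP (with p functions on hydrogen) in a conductor-like polarizable continuum model of acetonitrile. It also has a -1.0 kcal/mol reaction energy in electronic energy between the minima at the two ends of the path at ωB97M-V/def2-TZVP//B3LYP-D3(BJ)/ma-def2-SVP (with p functions on hydrogen) in a conductor-like polarizable continuum model of acetonitrile.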